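Start with what sits where. In `C[C:8](C)=[S+:4][O-:1]` the carbon C8 carries two methyl groups and is doubly bonded to S4, which has a positive charge as drawn, and O1 hangs on S4 with a negative charge. In `FC(F)(F)[C:9]#[CH:7]` the two ends of the triple bond differ: C7 has a single hydrogen on it, and C9 has the trifluoromethyl group. C8 and O1 are the two ends that reach the triple bond, and S4 stays between them, so a five-membered ring closes whichever way the partners line up. Each end of the triple bond can meet either C8 or O1, and the drawing alone allows two different ring products.

That is the fork. On the substituted carbon at oxygen path, C8-C7 forms and O1-C9 forms, giving `C[C:8]1(C)[CH:7]=[C:9](C(F)(F)F)[O:1][S:4]1`, with the carbon that bears the trifluoromethyl group bonded to oxygen. On the substituted carbon at carbon path, C8-C9 forms and O1-C7 forms, giving `C[C:8]1(C)[S:4][O:1][CH:7]=[C:9]1C(F)(F)F`, with that same carbon now bonded to C8 and its two methyl groups. On either path C8-S4 drops to a single bond and C7-C9 drops to a double bond.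

The forecaster reasoned that the trifluoromethyl group would leave the triple bond short of electrons and that the filled orbital of the other partner would meet the empty orbital of the alkyne. It reasoned that the empty orbital would have its larger lobe on C7 and that the filled orbital would have its larger end lobe on C8. The forecaster expected that C8 would pair with C7 and that O1 would go to C9. It reasoned that O1 would pair comfortably with C9 as the carbon short of electrons, a premise that is probably mistaken, since the usual picture makes C7 the electrophilic end of this alkyne. The forecaster argued that the two methyl groups on C8 would sit badly beside the trifluoromethyl group on C9 in the forming ring, and that the small oxygen would make a kinder neighbour for that group. The forecaster judged that these arguments would reinforce each other. The forecaster expected that the substituted carbon at oxygen path would have the lower barrier by a clear gap.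

What follows is electronic energy at ωB97M-V/def2-TZVP on geometries from B3LYP-D3(BJ)/def2-SVP in the gas phase wherever nothing else is named, with each barrier counted from the separated molecules. On the ordering of the two paths: the blind forecast that the substituted carbon at oxygen path would have the lower barrier does not hold: the barrier in electronic energy above the separated molecules at ωB97M-V/def2-TZVP//B3LYP-D3(BJ)/def2-SVP in the gas phase on the substituted carbon at oxygen path, 21.4 kcal/mol, is higher than that on the substituted carbon at carbon path, 18.8 kcal/mol. The blind forecast of 3.0 kcal/mol for the gap by which the substituted carbon at oxygen path would lie below the other, both barriers taken in electronic energy above the separated molecules at ωB97M-V/def2-TZVP//B3LYP-D3(BJ)/def2-SVP in the gas phase, came out 5.6 kcal/mol too large.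

Next come the shapes behind those barriers. At each saddle point the reacting atoms form a ring of five atoms, and two distances in that ring are the ones a chemist would want to read. To see how far each new bond has come, note that bond orders are Wiberg bond orders in the IAO basis, at B3LYP-D3(BJ)/def2-SVP. The structure on the substituted carbon at oxygen path has C8-C7 at 2.25 Å and O1-C9 at 2.10 Å at the transition state of the substituted carbon at oxygen path. There, C8-C7 has made 32% of its change in bond order, and O1-C9 has made 27% of its change in bond order. The other route shows C8-C9 at 2.40 Å and O1-C7 at 1.98 Å at the transition state of the substituted carbon at carbon path. On that route, C8-C9 has made 26% of its change in bond order, and O1-C7 has made 33% of its change in bond order.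

With both saddle points in view, the two routes can be set side by side. The substituted carbon at carbon path is favoured over the substituted carbon at oxygen path, of the paths computed. In numbers, the barrier in electronic energy above the separated molecules at ωB97M-V/def2-TZVP//B3LYP-D3(BJ)/def2-SVP in the gas phase of the substituted carbon at carbon path lies 2.6 kcal/mol below that of the substituted carbon at oxygen path. How far along the way does each saddle point sit? The transition state is early in both paths. And what about the two ring products once they are made? The reaction energy in electronic energy between the separate, relaxed molecules of the two sides at ωB97M-V/def2-TZVP//B3LYP-D3(BJ)/def2-SVP in the gas phase on the substituted carbon at oxygen path, -52.3 kcal/mol, is higher than that on the substituted carbon at carbon path, -55.3 kcal/mol. For the method behind the geometries, the barrier in electronic energy above the separated molecules at B3LYP-D3(BJ)/def2-SVP in the gas phase on the substituted carbon at oxygen path, 12.1 kcal/mol, is higher than that on the substituted carbon at carbon path, 8.2 kcal/mol.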